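`COCN1[CH2:7][CH:6]=[CH:5][CH2:8]1>>COCn1[cH:7][cH:6][cH:5][cH:8]1.[H][H]`

`CCN1[CH2:7][CH:6]=[CH:5][CH2:8]1>>CCn1[cH:7][cH:6][cH:5][cH:8]1.[H][H]`

The pair shown is made of two reactions of a single class: from left to right as drawn, a loss of dihydrogen from a five-membered ring (a 1,4-elimination across the ring) each time.

One group separates the two structures: the methoxymethyl member carries a methoxymethyl group on the ring nitrogen, and the ethyl member carries an ethyl group there. The left-hand side of each reaction is a single molecule, a five-membered ring of that nitrogen and four carbons. C7 and C8 are the two ring carbons bonded to the nitrogen, each with two hydrogens, and C6 and C5 are joined by the ring's double bond. The right-hand side is two molecules: dihydrogen and the ring with one hydrogen each on C7 and C8. In both members the H7-C7 and C8-H8 bonds break and the H7-H8 bond forms. C7-C6 rises to a double bond, as does C5-C8, and C6-C5 drops to a single bond. On both sides the changed group sits next to C7 and C8, on the nitrogen bonded to each of them.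

The four reaction energies are electronic energies, computed at B3LYP-D3(BJ)/def2-SVP; structures are not part of the comparison: reactants and products are the gas-phase ones in both media; lower means more negative or less positive, and a lower member is named only where the two differ by more than 1.0 kcal/mol; either member's reaction energy is a difference between the separate, relaxed molecules of the two sides: right-hand side less left-hand side.

The methoxymethyl member's reaction energy in the gas phase amounts to 5.3 kcal/mol, the ethyl member's to 2.8 kcal/mol: a difference of 2.5 kcal/mol, and the ethyl member lies lower.

The reaction energies in a conductor-like polarizable continuum model of acetonitrile are 3.6 kcal/mol (the methoxymethyl member) and 0.7 kcal/mol (the ethyl member): the ethyl member is lower in reaction energy by 2.9 kcal/mol.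

The ethyl member's reaction energy less the methoxymethyl member's equals the energy of an exchange on paper, in which the ethyl member's reaction runs forwards and the methoxymethyl member's backwards.

The shifts from the gas phase to the conductor-like model of acetonitrile are -1.7 kcal/mol (the methoxymethyl member) and -2.1 kcal/mol (the ethyl member); that takes the difference from -2.5 kcal/mol to -2.9 kcal/mol: a change of 0.4 kcal/mol.

From 178 reactions of this class 213 pairs were formed and counted: the median sizes are 1.1 kcal/mol for the shift of a reaction energy and 0.1 kcal/mol for the change of a difference; in eight pairs out of ten the change stays at 0.3 kcal/mol or less; for the 88 pairs that can be ranked in the gas phase, the ranking in the conductor-like model of acetonitrile is the same in 82, reversed in none and too close to call in 6; that count includes this pair.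

Given a further pair from this class, take the difference in the conductor-like model of acetonitrile to be its value in the gas phase: within 0.3 kcal/mol of that value eight times out of ten; in 82 of the 88 ranked pairs the lower member stays the same; one reaction energy alone shifts by 1.1 kcal/mol in the median, at least double the 0.1 kcal/mol of a difference; the 0.3 kcal/mol reflects how the differences scatter, not how accurate the continuum model is.

Held against that rule, this pair's difference changes by 0.4 kcal/mol, outside the rule's 0.3 kcal/mol; in the gas phase as in the conductor-like model of acetonitrile, the lower reaction energy belongs to the ethyl member.

How often such an estimate holds was counted on some computed cases of the class; for further cases it may hold less often.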